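`CCO/[CH:1]=[CH:6]\[CH2:7][N:4]=[N+:8]=[N-:3]>>CCO[C@@H:1]([CH:6]=[CH2:7])[N:3]=[N+:8]=[N-:4]`

`CC(C)(C)/[CH:1]=[CH:6]\[CH2:7][N:4]=[N+:8]=[N-:3]>>CC(C)(C)[C@H:1]([CH:6]=[CH2:7])[N:3]=[N+:8]=[N-:4]`

Each of the two reactions drawn here, read from left to right, is a [3,3]-sigmatropic shift of an allylic azide (Winstein rearrangement).

Both reactions run on the same frame of atoms. A chain of three carbons, C1, C6 and C7, carries a double bond between C1 and C6, and C7 is a methylene carbon that holds an azide group through N4, with N8 in the middle of the three nitrogens and N3 at the free end. In the ethoxy member and the tert-butyl member alike, the bond N3-C1 forms and the bond N4-C7 breaks. C7-C6 rises to a double bond and C6-C1 drops to a single bond. The azide group is drawn the same way on both sides, but its two ends exchange roles: N3 is now bound to carbon and N4 is the free end. The one group that is changed stands on C1: an ethoxy group, joined through its oxygen, in the ethoxy member, and a tert-butyl group, joined through its central carbon, in the tert-butyl member. C1 gains the bond to N3, so the changed group sits directly on a reacting atom. In each product, C1 is a stereocentre that carries hydrogen, the changed group, the azide group through N3, and a terminal vinyl group made of C6 and C7.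

The level and the medium stay the same throughout: B3LYP-D3(BJ)/def2-SVP, in the gas phase; gaps of 1.0 kcal/mol or less are left uncalled; the geometries come from B3LYP-D3(BJ)/def2-SVP for both kinds of energy, the harmonic frequencies from the same level; either member's barrier starts from the reactant at its lowest located minimum; the free energies are for 298.15 K, each molecule taken as an ideal gas at 1 atm.

For the ethoxy member the barrier in electronic energy is 21.7 kcal/mol, for the tert-butyl member it is 24.3 kcal/mol; between the two lies a gap of 2.6 kcal/mol, the ethoxy member being the lower.

In free energy the calculation gives 21.6 kcal/mol for the ethoxy member and 24.2 kcal/mol for the tert-butyl member; between the two lies a gap of 2.6 kcal/mol, the ethoxy member being the lower.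

The change from electronic energy to free energy moves the ethoxy member's barrier by -0.1 kcal/mol and the tert-butyl member's by -0.1 kcal/mol; the gap, the tert-butyl member's barrier less the ethoxy member's, stays at +2.6 kcal/mol: unchanged to the tenth.

With 107 pairs of 83 reactions of this class counted, by size, the median move is 0.1 kcal/mol for a barrier and 0.3 kcal/mol for a gap, and eight gaps of ten move by 0.6 kcal/mol or less; among the 93 pairs with a called gap in electronic energy the order is the same in free energy for 88, the other way round for none and too close to call for 5; this pair is one of those counted.

As for a further pair of this class, what the gap is in electronic energy serves as the estimate in free energy, and eight of ten stay within 0.6 kcal/mol of that; the barriers themselves move no further in this class: 0.1 kcal/mol in the median against 0.3 kcal/mol; these numbers are on the change of the kind of energy alone, not on how true the harmonic treatment is.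

The gap of this pair moves by 0.0 kcal/mol, which lies within the 0.6 kcal/mol that covers eight cases of ten; the ethoxy member has the lower barrier in electronic energy and in free energy alike: the order holds.

How often such an estimate holds was counted on some computed cases of the class; for further cases it may hold less often.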